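The forecaster thought of a retro Diels-Alder fragmentation at its first look at the ring. It reasoned that the six electrons of the ring would reorganise in a pericyclic fashion.

What does the drawing offer? The reactant `Brc1ccc([C:1]2=[CH:7][CH2:9][N:2]=[N:4][CH2:5]2)cc1` is a six-membered ring with a bromophenyl group on it. Going round from C1, the ring atoms are C7, C9, N2, N4 and C5, and C5 links back to C1. The two double bonds of the ring join C1 to C7 and N2 to N4. C9 and C5 are the saturated ring carbons, each of them bonded to a nitrogen. The bonds that break are C9-N2 and C5-N4. The pair N2 and N4 then leaves as `N#N`. C9-C7 rises to a double bond, C1-C5 rises to a double bond, and C7-C1 drops to a single bond. What stays is the diene `[CH2:9]=[CH:7][C:1](=[CH2:5])c1ccc(Br)cc1`, with the bromophenyl group on its internal carbon C1.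

Where along the path should the saddle point lie? The forecaster reasoned that the loss of dinitrogen would make the step strongly downhill. That release of energy should pull the transition state toward the reactant side. The two carbon-nitrogen bonds should be stretched beyond their normal length, yet would remain far from broken at the saddle point. The forecaster concluded that the transition state would be early.

Which of the two bonds should stretch further? C5 is bonded to C1, the ring carbon that carries the bromophenyl group. The forecaster reasoned that stretching C5-N4 would build up partial radical or carbanion-like character at C5. That character should spread into the allylic system and, the forecaster mistakenly thought, on into the aryl ring, which in fact sits on the middle carbon of that allyl unit and so cannot share it. The forecaster also wrongly took C9 to have no aryl stabilisation nearby, though such character at C9 can reach the aryl ring through C7-C1, and from that mistake reasoned that C9-N2 should lag. The forecaster expected C5-N4 to be the longer of the two at the transition state.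

How high should the barrier be? The forecaster thought that loosening two single bonds at once should demand energy. The aryl conjugation should lower the barrier somewhat, in the forecaster's view.

What does the step release overall? Energies are given in electronic energy at ωB97M-V/def2-TZVP//B3LYP-D3(BJ)/def2-SVP in the gas phase, unless something else is named, and a barrier is counted from the minimum at the reactant end of the path. For the whole step the calculation gives a reaction energy of -35.4 kcal/mol in electronic energy between the minima at the two ends of the path at ωB97M-V/def2-TZVP//B3LYP-D3(BJ)/def2-SVP in the gas phase.

And the climb to the saddle point? The fragmentation of `Brc1ccc(C2=CCN=NC2)cc1` comes with a 12.9 kcal/mol barrier in electronic energy above the minimum at the reactant end of the path at ωB97M-V/def2-TZVP//B3LYP-D3(BJ)/def2-SVP in the gas phase. The blind forecast of 27.0 kcal/mol for the barrier in electronic energy above the minimum at the reactant end of the path at ωB97M-V/def2-TZVP//B3LYP-D3(BJ)/def2-SVP in the gas phase came out 14.1 kcal/mol too high.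

What sort of path leads there? The path has a single stage, and its saddle point has a single imaginary frequency of 539i cm-1.

How far has each breaking bond stretched at that saddle point? Take the bond at C9 to begin with. The optimised structures carry it from C9-N2 at 1.51 Å at the reactant end of the path to C9-N2 at 1.88 Å at the transition state. The forecast of 2.05 Å for C9-N2 came out 0.17 Å too long.

Now the bond at C5. Here the structures run from C5-N4 at 1.50 Å at the reactant end of the path to C5-N4 at 1.79 Å at the transition state. The forecast of 2.25 Å for C5-N4 came out 0.46 Å too long. Side by side, C5-N4 at the transition state, 1.79 Å, is shorter than C9-N2, 1.88 Å. The forecast that C5-N4 would be the longer of the two does not hold. Both bonds take part in the motion across the saddle point: of the stretching of the two breaking bonds in the imaginary mode, C9-N2 makes up 53%, and of the stretching of the two breaking bonds in the imaginary mode, C5-N4 makes up 47%.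

Next comes the bonding itself. Bond orders are Wiberg bond orders in the IAO basis and charges are IAO charges, at B3LYP-D3(BJ)/def2-SVP. The two breaking bonds show a bond order of 0.55 for C9-N2 at the transition state and a bond order of 0.61 for C5-N4. The bond order of C5-N4 at the transition state, 0.61, is larger than that of C9-N2, 0.55. Within the carbon frame stand a bond order of 1.33 for C9-C7 at the transition state, a bond order of 1.24 for C1-C5 and a bond order of 1.49 for C7-C1. Between the two nitrogens comes a bond order of 2.36 for N4-N2.

How far along the path does that place the step? C9-N2 stands at 42% of its change in bond order, and C5-N4 stands at 36% of its change in bond order. On average the two breaking bonds stand at 39% of their change in bond order. The blind forecast that the transition state would be early holds: the transition state is early.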